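What stays the same? In both reactions the anion `[CH2:2]=[CH:4][O-:6]` meets a six-membered ring with two carbonyl groups, and its oxygen O6 ends up bonded to a ring carbon. The chloro reaction as drawn is `[CH2:2]=[CH:4][O-:6].O=C1C=C[C:7](=O)[C:5](Cl)=[CH:1]1>>O=C1C=C[C:7]([O-])=[C:5](Cl)[C@@H:1]1[O:6][CH:4]=[CH2:2]`. The fluoro reaction uses the partner `O=C1C=CC(=O)C(F)=C1`, and its atoms carry the same labels.

One bond forms, O6-C1. As drawn, C1-C5 and the carbonyl bond at C7 drop to single bonds and C5-C7 rises to a double bond. The oxygen on C7 becomes the anionic centre of the product, which is again an anion. C1 ends up carrying a hydrogen and the oxygen of the former anion.

Now the change. The group on C5 is chlorine in one member and fluorine in the other. That group sits on an atom that gains no new bond of its own, directly next to C1, the carbon that receives O6.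

What has to be known? Does exchanging this one group alter the barrier at all, and by how much? How long is the forming bond at each saddle point? Where does each step end?

An energy needs its footing stated: the setting, unless another is named: electronic energy, ωB97M-V/def2-TZVP//B3LYP-D3(BJ)/ma-def2-SVP (with p functions on hydrogen), a conductor-like polarizable continuum model of dimethyl sulfoxide, with a barrier measured from the separated molecules; the geometries were optimised in that medium too. With that in place, the barrier can be asked for, and in the calculation going from the chloro member to the fluoro member raises the barrier in electronic energy above the separated molecules at ωB97M-V/def2-TZVP//B3LYP-D3(BJ)/ma-def2-SVP (with p functions on hydrogen) in a conductor-like polarizable continuum model of dimethyl sulfoxide by 4.9 kcal/mol, from -4.6 kcal/mol to 0.3 kcal/mol.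

A sceptic then wants to inspect each saddle point directly, member by member. The bond orders are of Wiberg's kind, in the IAO basis, at B3LYP-D3(BJ)/ma-def2-SVP (with p functions on hydrogen). How far along the path does each one stand? Here the transition state is central in both members.

The next question concerns the one bond drawn as forming: how long is O6-C1 at each saddle point? In the optimised structures, O6-C1 at the transition state of the fluoro member, 1.80 Å, is shorter than that bond at the transition state of the chloro member, 1.85 Å.

The end of the path still has to be examined. The products are `[CH2:2]=[CH:4][O:6][C@@H:1]1C(=O)C=C[C:7]([O-])=[C:5]1Cl` and `[CH2:2]=[CH:4][O:6][C@H:1]1C(=O)C=C[C:7]([O-])=[C:5]1F`, each with the group still on C5. For these two, the reaction energy in electronic energy between the separate, relaxed molecules of the two sides at ωB97M-V/def2-TZVP//B3LYP-D3(BJ)/ma-def2-SVP (with p functions on hydrogen) in a conductor-like polarizable continuum model of dimethyl sulfoxide for the chloro member, -12.1 kcal/mol, is lower than that for the fluoro member, -6.0 kcal/mol.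

One check on the barriers remains, from the method that supplied the geometries: the barrier in electronic energy above the separated molecules at B3LYP-D3(BJ)/ma-def2-SVP (with p functions on hydrogen) in a conductor-like polarizable continuum model of dimethyl sulfoxide for the chloro member, -5.6 kcal/mol, is lower than that for the fluoro member, -1.4 kcal/mol.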